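`C/[N+:6]([O-:3])=[N:4]/C(F)(F)F.[CH2:9]=[CH2:7]`

Two bonds have to form, N4-C9 and O3-C7. N4-N6 drops to a single bond, and so does C9-C7. In `C/[N+:6]([O-:3])=[N:4]/C(F)(F)F` the oxygen O3 and a methyl group stand on N6, and the trifluoromethyl group stands on N4. The partner `[CH2:9]=[CH2:7]` offers its two carbons, C7 and C9. C7 joins O3 and C9 joins N4, so a five-membered ring closes in `CN1OCCN1C(F)(F)F`.

At the saddle point the reacting atoms form a ring of five atoms. That saddle point and the minima on both sides were optimised at B3LYP-D3(BJ)/def2-SVP, and every other level in this discussion is a single point on those geometries. How high does the saddle point stand? What separates the two sides of the step? And how far do these numbers differ from one level to another?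

Unless something else is named, an energy here is an electronic energy at B3LYP-D3(BJ)/def2-SVP in the gas phase, and a barrier is counted from the separated molecules. For the geometry's own level the calculation gives a 15.8 kcal/mol barrier in electronic energy above the separated molecules at B3LYP-D3(BJ)/def2-SVP in the gas phase. The step as a whole comes with a reaction energy of -23.5 kcal/mol in electronic energy between the separate, relaxed molecules of the two sides at B3LYP-D3(BJ)/def2-SVP in the gas phase.

What happens if the density functional of the geometry stays and the basis set is exchanged? One such level yields a 14.5 kcal/mol barrier in electronic energy above the separated molecules at B3LYP-D3(BJ)/6-31G(d)//B3LYP-D3(BJ)/def2-SVP in the gas phase, and the two sides of the step then stand at a reaction energy of -25.1 kcal/mol in electronic energy between the separate, relaxed molecules of the two sides at B3LYP-D3(BJ)/6-31G(d)//B3LYP-D3(BJ)/def2-SVP in the gas phase. Taken as a shift, in electronic energy in the gas phase, the change from B3LYP-D3(BJ)/def2-SVP to B3LYP-D3(BJ)/6-31G(d)//B3LYP-D3(BJ)/def2-SVP lowers the barrier, counted from the separated molecules, by 1.3 kcal/mol. The second exchange of basis set yields a 20.7 kcal/mol barrier in electronic energy above the separated molecules at B3LYP-D3(BJ)/def2-TZVP//B3LYP-D3(BJ)/def2-SVP in the gas phase, and for the step as a whole a reaction energy of -16.8 kcal/mol in electronic energy between the separate, relaxed molecules of the two sides at B3LYP-D3(BJ)/def2-TZVP//B3LYP-D3(BJ)/def2-SVP in the gas phase. Put as a shift, in electronic energy in the gas phase, the change from B3LYP-D3(BJ)/def2-SVP to B3LYP-D3(BJ)/def2-TZVP//B3LYP-D3(BJ)/def2-SVP raises the barrier, counted from the separated molecules, by 4.9 kcal/mol.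

Now the basis set of that level stays and another functional takes over: the calculation arrives at a 19.3 kcal/mol barrier in electronic energy above the separated molecules at PBE0-D3(BJ)/def2-TZVP//B3LYP-D3(BJ)/def2-SVP in the gas phase. The step as a whole here carries a reaction energy of -25.1 kcal/mol in electronic energy between the separate, relaxed molecules of the two sides at PBE0-D3(BJ)/def2-TZVP//B3LYP-D3(BJ)/def2-SVP in the gas phase. As a shift, in electronic energy in the gas phase, the change from B3LYP-D3(BJ)/def2-SVP to PBE0-D3(BJ)/def2-TZVP//B3LYP-D3(BJ)/def2-SVP raises the barrier, counted from the separated molecules, by 3.4 kcal/mol.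

The next level exchanges functional and basis set at once, and its single point comes to a 19.3 kcal/mol barrier in electronic energy above the separated molecules at M06-2X/6-311+G(d,p)//B3LYP-D3(BJ)/def2-SVP in the gas phase. Its figure for the two sides is a reaction energy of -29.5 kcal/mol in electronic energy between the separate, relaxed molecules of the two sides at M06-2X/6-311+G(d,p)//B3LYP-D3(BJ)/def2-SVP in the gas phase. Expressed as a shift, in electronic energy in the gas phase, the change from B3LYP-D3(BJ)/def2-SVP to M06-2X/6-311+G(d,p)//B3LYP-D3(BJ)/def2-SVP raises the barrier, counted from the separated molecules, by 3.5 kcal/mol.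

One level remains, and it shares its basis set with the level of the geometry. There the saddle point stands at a 19.6 kcal/mol barrier in electronic energy above the separated molecules at ωB97X-D/def2-SVP//B3LYP-D3(BJ)/def2-SVP in the gas phase, and the step as a whole comes with a reaction energy of -29.1 kcal/mol in electronic energy between the separate, relaxed molecules of the two sides at ωB97X-D/def2-SVP//B3LYP-D3(BJ)/def2-SVP in the gas phase. Stated as a shift, in electronic energy in the gas phase, the change from B3LYP-D3(BJ)/def2-SVP to ωB97X-D/def2-SVP//B3LYP-D3(BJ)/def2-SVP raises the barrier, counted from the separated molecules, by 3.7 kcal/mol.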